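The question is how high the barrier of the reaction `C[CH2:7]C.[H]/N=[CH:4]/[O:3]C>>C[OH:3].[H]/N=[CH:4]/[CH:7](C)C` lies and what its transition state looks like. The answer has two parts, a forecast from the structures and then the calculation.

The forecaster could see the structures, the bonds that change, the level, the medium and what was asked, while every number of the calculation stayed hidden from it. Here partner A is `C[CH2:7]C`, which bears C7 and H7, and partner B is `[H]/N=[CH:4]/[O:3]C`, which bears O3 and C4. In partner A, C7 carries H7, a further hydrogen and two methyl groups. In partner B, C4 carries O3 and a hydrogen and is doubly bonded to nitrogen, and O3 carries a methyl group. C7-C4 forms, O3-H7 forms, C7-H7 breaks and C4-O3 breaks. The reacting atoms C7, H7, O3 and C4 form a ring of four atoms at the transition state.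

From these structures the forecaster reasoned that a four-centre exchange of this sort would be hard. It pictured H7 bridging C7 and O3 and C7 reaching toward C4 with poor orbital overlap. It thought C7-H7 strong and unpolarized. It thought O3 a weak acceptor of hydrogen. The forecaster expected a small measure of help, since the nitrogen next to C4 should ease the positive character there as O3 departs. It thought that the secondary carbon C7 would tolerate partial radical or carbanionic character. It concluded that the geometric constraint of the ring would outweigh this help and set the height of the barrier. The forecaster judged the exchange close to neutral in energy, because the gain of the oxygen-hydrogen bond should roughly balance the weaker new carbon-carbon bond. For such a step it expected a central transition state, with all four bonds at a comparable stage of change. It expected C4-O3 to be stretched well beyond its normal length. It expected C7-H7 to be elongated with H7 sitting between C7 and O3.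

Now the calculation, one bond at a time around the ring, and then the energy. The calculation locates a saddle point with a single imaginary frequency of 1503i cm-1. Take the carbon-hydrogen bond of partner A: the path starts from C7-H7 at 1.10 Å at the reactant end of the path, and the saddle point has C7-H7 at 1.51 Å at the transition state. The forecast of 1.45 Å for C7-H7 came out 0.06 Å too short, which counts as a hit. The carbon-oxygen bond of partner B begins at C4-O3 at 1.34 Å at the reactant end of the path and reaches C4-O3 at 1.66 Å at the transition state. The forecast of 1.95 Å for C4-O3 came out 0.29 Å too long. The new carbon-carbon bond stands at C7-C4 at 2.11 Å, on the way to C7-C4 at 1.51 Å at the product end of the path. The new oxygen-hydrogen bond stands at O3-H7 at 1.14 Å at the transition state, on the way to O3-H7 at 0.96 Å at the product end of the path.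

How far have the four bonds come? Bond orders are Wiberg bond orders in the IAO basis, at B3LYP-D3(BJ)/def2-SVP. Among the new bonds, the bond order of O3-H7 at the transition state, 0.48, is larger than that of C7-C4, 0.40. Among the old ones, the bond order of C7-H7 at the transition state, 0.27, is smaller than that of C4-O3, 0.60. Measured against the whole path, C7-C4 has covered 40% of the way to its product bond order at the transition state, and O3-H7 has covered 55% of the way to its product bond order. For the bonds that break, C7-H7 has covered 72% of the way to its product bond order, and C4-O3 has covered 46% of the way to its product bond order. By this measure the four bonds are less evenly advanced than the forecaster expected. Over the ring, the four forming and breaking bonds have made 53% of their change in bond order on average, and the calculation has a synchronicity of 0.87 at the transition state. The blind forecast that the transition state would be central holds: the saddle point is central. Along the path the bonds change in one stage. C7-H7 is further along than C4-O3 at the transition state, and at the transition state, O3-H7 is further along than C7-C4. Turning to the motion through the saddle point, C7-H7 makes up 59% of the stretching of the four forming and breaking bonds in the imaginary mode, and O3-H7 makes up 40% of the stretching of the four forming and breaking bonds in the imaginary mode. For the two heavy-atom bonds, C7-C4 makes up 1% of the stretching of the four forming and breaking bonds in the imaginary mode, and C4-O3 makes up 1% of the stretching of the four forming and breaking bonds in the imaginary mode.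

On the frontier orbitals, the gap from the HOMO of partner A to the LUMO of partner B at B3LYP-D3(BJ)/def2-SVP, 9.5 eV, is larger than the gap from the HOMO of partner B to the LUMO of partner A at B3LYP-D3(BJ)/def2-SVP, 8.9 eV.

What remains is the height of the climb. Energies are given in electronic energy at M06-2X/def2-TZVP//B3LYP-D3(BJ)/def2-SVP in the gas phase, unless something else is named, and a barrier is counted from the separated molecules. To reach the geometry of the saddle point, both partners must deform: the electronic distortion energy of partner B at B3LYP-D3(BJ)/def2-SVP in the gas phase, 37.8 kcal/mol, is smaller than that of partner A, 46.4 kcal/mol. Next comes an electronic interaction energy of 1.7 kcal/mol between the two distorted partners at the transition state at B3LYP-D3(BJ)/def2-SVP in the gas phase. In the calculation, with the saddle point and the minima on both sides kept as optimised at B3LYP-D3(BJ)/def2-SVP, the barrier in electronic energy above the separated molecules in the gas phase comes to 85.8 kcal/mol at B3LYP-D3(BJ)/def2-SVP, 90.7 kcal/mol at ωB97M-V/def2-TZVP and 91.1 kcal/mol at M06-2X/def2-TZVP. The blind forecast of 85.0 kcal/mol for the barrier in electronic energy above the separated molecules at M06-2X/def2-TZVP//B3LYP-D3(BJ)/def2-SVP in the gas phase came out 6.1 kcal/mol too low.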